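On seeing the two structures, the forecaster thought of a straight chain that would have to bend. The step as drawn is `c1ccc([C:2]#[N+:9][S-:4])cc1.C/[CH:6]=[CH:1]/OC(F)(F)F>>C[C@H:6]1[S:4][N:9]=[C:2](c2ccccc2)[C@@H:1]1OC(F)(F)F`. As drawn, from left to right, this step is a 1,3-dipolar cycloaddition of a nitrile sulfide to an alkene. Partner A is `[S-:4][N+:9]#[C:2]c1ccccc1`, which bears C2, S4 and N9, and partner B is `C/[CH:6]=[CH:1]/OC(F)(F)F`, which bears C1 and C6. In partner A the chain runs from C2 through N9 to S4, and C2 bears a phenyl ring. In partner B, C1 and C6 share the double bond; C1 bears the trifluoromethoxy group through its oxygen, and C6 bears the methyl group. The drawn product holds a five-membered ring. Its structure is `C[C@H:6]1[S:4][N:9]=[C:2](c2ccccc2)[C@@H:1]1OC(F)(F)F`. Two bonds form in this step, C2-C1 and S4-C6, and C1-C6 drops to a single bond while C2-N9 drops to a double bond.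

The forecaster reasoned that the barrier would be the cost of bending partner A and puckering C1 and C6. The forecaster assumed that organizing the two partners would add an entropic penalty to that cost. The forecaster judged that the weakly donating groups on partner B would neither block the approach nor strongly speed it. The forecaster reasoned its way to one figure for the barrier above the complex of the two partners. The trifluoromethoxy group should leave C1 only mildly polarized, and the methyl group was taken to make C6 slightly richer in electrons, probably mistakenly, since a methyl group mainly enriches the far carbon and any extra density at C6 would come from the oxygen. That richer C6 was thought to suit S4 as the softer end of partner A. The forecaster expected C2-C1 to be the shorter forming bond at the transition state. S4-C6 was expected to stand longer there, since the forecaster reasoned that sulfur forms longer bonds from a more diffuse atom. The forecaster concluded that the transition state would be early, since closing the ring should be strongly exothermic and both forming bonds should still be far from their final lengths.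

Now to the calculation. What follows is free energy (harmonic, 1 M) at ωB97M-V/def2-TZVP on geometries from B3LYP-D3(BJ)/def2-SVP in the gas phase, with each barrier counted from the complex of the two partners, wherever nothing else is named. The whole step carries a reaction energy of -36.1 kcal/mol between the minima at the two ends of the path, in free energy (harmonic, 1 M) at ωB97M-V/def2-TZVP//B3LYP-D3(BJ)/def2-SVP in the gas phase. How does the climb go? The path runs in one stage. The height of the saddle point comes next. On the geometries optimised at B3LYP-D3(BJ)/def2-SVP, the saddle point's and those of the minima on both sides, the barrier in free energy (harmonic, 1 M) above the complex of the two partners in the gas phase comes to 18.5 kcal/mol at B3LYP-D3(BJ)/def2-SVP, 18.9 kcal/mol at B3LYP-D3(BJ)/def2-TZVP, 17.2 kcal/mol at PBE0-D3(BJ)/def2-SVP, 17.4 kcal/mol at PBE0-D3(BJ)/def2-TZVP and 21.0 kcal/mol at ωB97M-V/def2-TZVP. The blind forecast of 19.0 kcal/mol for the barrier in free energy (harmonic, 1 M) above the complex of the two partners at ωB97M-V/def2-TZVP//B3LYP-D3(BJ)/def2-SVP in the gas phase proved 2.0 kcal/mol too low, which counts as a hit.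

Then the geometry of that saddle point. The optimised structure has a C2-C1 distance of 2.22 Å at the transition state. The forecast of 2.25 Å for C2-C1 proved 0.03 Å too long, which counts as a hit. On the sulfur side, the computed structure has an S4-C6 distance of 2.71 Å. The forecast of 2.50 Å for S4-C6 proved 0.21 Å too short.

For a chemist reading the frontier orbitals, the partners line up this way. Partner A has the HOMO of partner A at -5.7 eV at B3LYP-D3(BJ)/def2-SVP and the LUMO of partner A at -1.9 eV at B3LYP-D3(BJ)/def2-SVP. Partner B has the HOMO of partner B at -7.0 eV at B3LYP-D3(BJ)/def2-SVP and the LUMO of partner B at 0.1 eV at B3LYP-D3(BJ)/def2-SVP. The gap from the HOMO of partner B to the LUMO of partner A at B3LYP-D3(BJ)/def2-SVP, 5.1 eV, is smaller than the gap from the HOMO of partner A to the LUMO of partner B at B3LYP-D3(BJ)/def2-SVP, 5.8 eV.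

Charges are IAO charges and bond orders are Wiberg bond orders in the IAO basis, at B3LYP-D3(BJ)/def2-SVP. S4 starts with a charge of -0.11 e on S4 at the reactant end of the path and reaches a charge of 0.04 e on S4 at the transition state. C2 starts with a charge of 0.12 e on C2 at the reactant end of the path and stands at a charge of 0.12 e on C2 at the transition state.

Where does that leave the saddle point on the way to the ring? The finished ring has a C2-C1 distance of 1.53 Å at the product end of the path and an S4-C6 distance of 1.86 Å. Back at the saddle point, the new bonds carry C2-C1 with a bond order of 0.29 at the transition state and S4-C6 with a bond order of 0.27. The bonds that the partners brought along stand with C2-N9 with a bond order of 2.11 and C1-C6 with a bond order of 1.60. C2-C1 stands at 30% of its change in bond order, and S4-C6 stands at 28% of its change in bond order. On average the two forming bonds stand at 29% of their change in bond order. At the transition state, C2-C1 and S4-C6 are about equally far along. The blind forecast that the transition state would be early holds: the saddle point is early.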